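The ring of five atoms in which the bonds change goes on the board first, and here is the step that holds it: `[CH2:2]=[S+:9][O-:7].Fc1c(F)c(F)c([C:4]#[CH:8])c(F)c1F>>Fc1c(F)c(F)c([C:4]2=[CH:8][O:7][S:9][CH2:2]2)c(F)c1F`. C2, S9 and O7 come from `[CH2:2]=[S+:9][O-:7]`, C4 and C8 from `[CH:8]#[C:4]c1c(F)c(F)c(F)c(F)c1F`. C4 carries the aryl ring with its five fluorine atoms, and C8 carries the hydrogen. We trace the ends of each partner around the board: C2, the methylene end, meets C4, and O7 meets C8. Two bonds form, C2-C4 and O7-C8. C2-S9 drops to a single bond. C4-C8 is a triple bond on the left and a double bond on the right. S9 and O7 stay joined, and the drawn product is a five-membered ring running C2, C4, C8, O7, S9.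

The step drawn here, read from left to right, is a 1,3-dipolar cycloaddition of a sulfine (a thiocarbonyl oxide) to an alkyne.

What we want to ask is plain. How high is the barrier of this one saddle point? From which zero do we count it? How far does the number move when we keep the geometries and change the level? And where does it go once a continuum solvent comes in?

We fix our convention before we write any number: the level is ωB97M-V/def2-TZVP//B3LYP-D3(BJ)/def2-SVP in the gas phase and the energies are given in electronic energy, unless something else is named; a barrier is counted from the separated molecules. For this saddle point the calculation gives a 22.7 kcal/mol barrier in electronic energy above the separated molecules at ωB97M-V/def2-TZVP//B3LYP-D3(BJ)/def2-SVP in the gas phase. The same saddle point also carries a 27.6 kcal/mol barrier in electronic energy above the complex of the two partners at ωB97M-V/def2-TZVP//B3LYP-D3(BJ)/def2-SVP in the gas phase.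

We now look at the two zeros at the level of the geometries. Counted from the complex of the two partners the barrier in electronic energy at B3LYP-D3(BJ)/def2-SVP in the gas phase is 8.3 kcal/mol higher than counted from the separated molecules. Keep basis-set superposition in mind: with a double-zeta basis, partners that sit close use each other's basis functions, so the complex and the saddle point both come out a few kcal/mol too low relative to the separated molecules.

We return to the separated molecules as our zero and keep the geometries on the board while the level changes. The barrier in electronic energy above the separated molecules in the gas phase, always with the saddle point and the minima on both sides as optimised at B3LYP-D3(BJ)/def2-SVP, comes to 12.1 kcal/mol at B3LYP-D3(BJ)/def2-SVP, 12.2 kcal/mol at B3LYP-D3(BJ)/6-31G(d), 17.0 kcal/mol at ωB97X-D/def2-SVP, 25.3 kcal/mol at ωB97X-D/def2-TZVP and 22.7 kcal/mol at ωB97M-V/def2-TZVP. We write the shifts beside those numbers, one at a time. Set against B3LYP-D3(BJ)/def2-SVP, B3LYP-D3(BJ)/6-31G(d)//B3LYP-D3(BJ)/def2-SVP moves the barrier, counted from the separated molecules, by 0.1 kcal/mol, which counts as about the same, both in electronic energy in the gas phase. Next, set against B3LYP-D3(BJ)/def2-SVP, ωB97X-D/def2-SVP//B3LYP-D3(BJ)/def2-SVP raises the barrier, counted from the separated molecules, by 4.9 kcal/mol, both in electronic energy in the gas phase. Then, set against B3LYP-D3(BJ)/def2-SVP, ωB97X-D/def2-TZVP//B3LYP-D3(BJ)/def2-SVP raises the barrier, counted from the separated molecules, by 13.2 kcal/mol, both in electronic energy in the gas phase.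

The continuum solvents come last. Going from the gas phase to a conductor-like polarizable continuum model of acetonitrile at B3LYP-D3(BJ)/def2-SVP, in electronic energy, raises the barrier, counted from the separated molecules, by 3.0 kcal/mol, and going from the gas phase to the SMD (solvation model based on density) continuum model of acetonitrile at B3LYP-D3(BJ)/def2-SVP, in electronic energy, raises the barrier, counted from the separated molecules, by 1.7 kcal/mol. Going from the gas phase to a conductor-like polarizable continuum model of toluene at B3LYP-D3(BJ)/def2-SVP, in electronic energy, raises the barrier, counted from the separated molecules, by 1.7 kcal/mol, and going from the gas phase to the SMD (solvation model based on density) continuum model of toluene at B3LYP-D3(BJ)/def2-SVP, in electronic energy, moves the barrier, counted from the separated molecules, by 0.6 kcal/mol, which counts as about the same.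

Now we look at where the step leads. The path ends with a -47.6 kcal/mol reaction energy in electronic energy between the minima at the two ends of the path at ωB97M-V/def2-TZVP//B3LYP-D3(BJ)/def2-SVP in the gas phase. The board also carries a -58.5 kcal/mol reaction energy in electronic energy between the minima at the two ends of the path at B3LYP-D3(BJ)/def2-SVP in the gas phase.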